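`CC(C)(C)/[CH:6]=[O+:4]/[BH-:1](C)C`

The bond to be made is H1-C6 and the bond to be broken is B1-H1, in the reaction `CC(C)(C)/[CH:6]=[O+:4]/[BH-:1](C)C>>CC(C)(C)[CH2:6][O:4][B:1](C)C`. As drawn, from left to right, this step is a hydride shift from boron to carbon in the Lewis adduct of a borane and a carbonyl compound. The reactant, `C[BH-:1](C)/[O+:4]=[CH:6]/C(C)(C)C`, is a single molecule that is neutral as a whole and carries two formal charges as drawn: a positive one on O4 and a negative one on B1. B1 bears four groups: O4, two methyl groups and H1, which is the one hydrogen on boron. O4 has a single bond to B1 and a double bond to C6. C6 is the carbon of the aldehyde unit; beyond O4 it bears one hydrogen and a tert-butyl group, whose quaternary carbon carries three methyl groups. Neither molecule holds a ring as drawn, and the reactant and the product are made up of the same atoms, with no fragment lost or taken up.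

Across the arrow, H1-C6 forms, B1-H1 breaks, and C6-O4 drops to a single bond. B1-O4 is drawn as a single bond on each side. The two methyl groups on B1 and the tert-butyl group on C6 keep their bonds to those atoms. The product, `C[B:1](C)[O:4][CH2:6]C(C)(C)C`, is new in its H1-C6 bond: C6 now bears two hydrogens, the tert-butyl group and O4, while O4 bridges C6 and B1 through two single bonds, B1 bears three groups, and neither O4 nor B1 has a formal charge.

B3LYP-D3(BJ)/def2-SVP, gas phase, for energies, geometries and harmonic frequencies alike; in this class one molecule passes through the saddle point, and both barriers count from the reactant at its lowest located minimum. Added here is the change in zero-point energy, the energy that a molecule's vibrations keep even at absolute zero. In electronic energy 12.7 kcal/mol, with zero-point energy 12.0 kcal/mol: this reaction's correction comes to -0.7 kcal/mol. Four in five of 177 counted reactions of the class show a correction from -1.2 kcal/mol to -0.7 kcal/mol, median -0.9 kcal/mol. For a further reaction of the class: its electronic barrier less 0.9 kcal/mol, margin 0.3 kcal/mol: enough in at least four of five counted reactions. Here: 12.7 kcal/mol less 0.9 kcal/mol leaves 11.8 kcal/mol, against 12.0 kcal/mol computed: 0.2 kcal/mol apart, inside the margin.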